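Start with the drawn structures. The first molecule, `[CH:7]#[N+:8][O-:3]`, is a chain of three heavy atoms: C7 carries one hydrogen, N8 in the middle carries the positive formal charge, and O3 at the other end carries the negative one. The second, `O=C/[CH:4]=[CH:1]/c1ccco1`, has the double bond C4-C1 in the middle. C4 bears the aldehyde group, C1 bears the furan ring, and the two groups lie trans across the double bond.

The product `O=C[C@H:4]1[CH:7]=[N:8][O:3][C@@H:1]1c1ccco1` shows what has to happen. C7-C4 forms and O3-C1 forms, so a ring of five atoms appears in the drawn product, made of C4, C7, N8, O3 and C1. In the drawing C7-N8 goes from triple to double and C4-C1 drops to a single bond. The aldehyde ends up on the ring carbon next to C7, the furan on the ring carbon next to O3. At the saddle point the reacting atoms form a ring of five atoms, and the aldehyde's carbonyl group lies s-trans to the reacting double bond C4-C1.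

How high is the barrier for this step, and how does the number depend on the level chosen? The saddle point and the minima on both sides were optimised at B3LYP-D3(BJ)/def2-SVP; every other level is a single point on those structures. On the convention: what follows is electronic energy at B3LYP-D3(BJ)/def2-SVP in the gas phase wherever nothing else is named, with each barrier counted from the separated molecules. The geometry's own level yields a barrier in electronic energy above the separated molecules at B3LYP-D3(BJ)/def2-SVP in the gas phase that comes to 9.0 kcal/mol. For the whole step it returns a -30.8 kcal/mol reaction energy in electronic energy between the separate, relaxed molecules of the two sides at B3LYP-D3(BJ)/def2-SVP in the gas phase.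

What remains when the dispersion term is left out? That variant has a barrier in electronic energy above the separated molecules at B3LYP/def2-SVP//B3LYP-D3(BJ)/def2-SVP in the gas phase that comes to 14.9 kcal/mol. Stated as a shift, at B3LYP-D3(BJ)/def2-SVP, in electronic energy, the D3(BJ) dispersion term lowers the barrier, counted from the separated molecules, by 5.9 kcal/mol.

Next, the other basis set with the dispersion term kept. Here the calculation finds a barrier in electronic energy above the separated molecules at B3LYP-D3(BJ)/def2-TZVP//B3LYP-D3(BJ)/def2-SVP in the gas phase that comes to 11.0 kcal/mol. Against the geometry's own level, in electronic energy in the gas phase, the change from B3LYP-D3(BJ)/def2-SVP to B3LYP-D3(BJ)/def2-TZVP//B3LYP-D3(BJ)/def2-SVP raises the barrier, counted from the separated molecules, by 2.0 kcal/mol. The reaction energy comes out as a -26.6 kcal/mol reaction energy in electronic energy between the separate, relaxed molecules of the two sides at B3LYP-D3(BJ)/def2-TZVP//B3LYP-D3(BJ)/def2-SVP in the gas phase.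

What do the two remaining levels say? One of them has a barrier in electronic energy above the separated molecules at ωB97X-D/def2-SVP//B3LYP-D3(BJ)/def2-SVP in the gas phase that comes to 12.7 kcal/mol. As a shift, in electronic energy in the gas phase, the change from B3LYP-D3(BJ)/def2-SVP to ωB97X-D/def2-SVP//B3LYP-D3(BJ)/def2-SVP raises the barrier, counted from the separated molecules, by 3.6 kcal/mol. The other one has a barrier in electronic energy above the separated molecules at ωB97X-D/def2-TZVP//B3LYP-D3(BJ)/def2-SVP in the gas phase that comes to 15.0 kcal/mol. For this last level, in electronic energy in the gas phase, the change from B3LYP-D3(BJ)/def2-SVP to ωB97X-D/def2-TZVP//B3LYP-D3(BJ)/def2-SVP raises the barrier, counted from the separated molecules, by 6.0 kcal/mol. Outside that comparison, for steps of this kind the more reliable ωB97M-V/def2-TZVP puts the reaction energy about 12 kcal/mol lower than B3LYP-D3(BJ)/def2-TZVP does, which would make it about -39 kcal/mol for this step. ωB97M-V/def2-TZVP also gives this step a barrier of 13.4 kcal/mol, though there it is not clearly the better level.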